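Note to self, start with the groups on the reacting atoms in `O=[N+]([O-])c1cccc([N+:8]([CH-:6][CH:2]=[CH2:1])=[CH2:7])c1>>O=[N+]([O-])c1cccc([N:8]2[CH:6]=[CH:2][CH2:1][CH2:7]2)c1`: N8 carries the aryl ring, whose nitro group stands meta to N8, and N8 is also bonded to C7 and C6. As drawn, from left to right, this step is a 1,5-electrocyclisation of a C-vinyl azomethine ylide. On the left, N8 bears a formal positive charge and C6 a formal negative charge. C7 is a methylene carbon with N8 as its only partner, joined to it by a double bond. C6 has one hydrogen and links N8 to the vinyl group, C2 and C1, and the end carbon C1 is a methylene as well. The bond that forms is C7-C1, between those two methylene carbons. N8-C7 drops to a single bond, C2-C1 drops to a single bond, and C6-C2 rises to a double bond. On the right, N8 and C6 carry no formal charge. The product has a five-membered ring made of N8, C6, C2, C1 and C7, with the aryl group on N8 and the double bond between C6 and C2. One level serves throughout, B3LYP-D3(BJ)/def2-SVP, and the energies are electronic; the geometries are those optimised in the gas phase, and a solvent model enters by single-point energies on them; as its zero a barrier has the reactant at its lowest located minimum. This step has a barrier of 8.3 kcal/mol in a conductor-like polarizable continuum model of acetonitrile and one of 7.8 kcal/mol in the SMD (solvation model based on density) continuum model of acetonitrile: the change of model shifts the barrier by -0.5 kcal/mol. With 169 steps of this class counted, the barrier shifts by a median of -0.5 kcal/mol, in eight of ten steps by -0.6 kcal/mol to -0.3 kcal/mol; this step belongs to those counted and lies within that span. Where a further step of this class comes in, to get the barrier in the SMD model of acetonitrile, take 0.5 kcal/mol off the one in the conductor-like model of acetonitrile; the margin on that is 0.2 kcal/mol (so far does the span reach from its median); what the margin covers is the shift's spread among the counted steps, not a model's error. Put to this step, the rule gives 8.3 kcal/mol less 0.5 kcal/mol, or 7.8 kcal/mol: to the tenth the barrier computed in the SMD model of acetonitrile; the barrier in the conductor-like model of acetonitrile, left as it is, lies 0.5 kcal/mol from the value computed in the SMD model of acetonitrile.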